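In `[N-:1]=[N+:2]=[O:7].COC(=O)[C:3](CO)=[CH2:6]>>COC(=O)[C@@:3]1(CO)[O:7][N:2]=[N:1][CH2:6]1`, the groups at the reacting atoms can be read straight off the drawing. C3 of the alkene carries a methyl ester group, attached through its carbonyl carbon, and a hydroxymethyl group. C6 is a methylene end with two hydrogens and no other substituent. Each alkene carbon has three neighbours as drawn. The other molecule is an unbranched chain of three atoms, N1, N2 and O7, with a negative formal charge on N1 and a positive formal charge on N2.

The step drawn here, read from left to right, is a 1,3-dipolar cycloaddition of nitrous oxide to an alkene.

Which end of the chain meets which alkene carbon? The ends of the chain are N1 and O7, and the drawing joins O7 to C3, the carbon with the two groups, and N1 to C6, the methylene end. The bond O7-C3 forms, and the bond N1-C6 forms in the same step. No bond of the ester group or of the hydroxymethyl group changes.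

What becomes of the double bonds already drawn? C3-C6, the alkene double bond, drops to a single bond. O7-N2 also drops to a single bond. N1-N2 is drawn as a double bond on both sides of the arrow.

What shape do the reacting atoms take at the saddle point? There they form a ring of five atoms, and the ester's carbonyl group is s-trans to the reacting alkene double bond.

What is new in the product? A ring closes through C3, O7, N2, N1 and C6, five atoms in all, and the formal charges are gone. C3 now bears four different substituents, O7, C6, the ester group and the hydroxymethyl group, and is drawn as one configuration.

Counted from the separated molecules: electronic energies, gas phase, geometries from B3LYP-D3(BJ)/def2-SVP throughout.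

This step's barrier is 27.5 kcal/mol at B3LYP/def2-SVP and 22.4 kcal/mol at B3LYP-D3(BJ)/def2-SVP: it moves by -5.1 kcal/mol. Over 75 steps of the class, computed alike, that change has a median of -5.7 kcal/mol; its middle eight tenths run from -6.5 kcal/mol to -4.7 kcal/mol: this step lies inside that span. In eight of ten or more of these steps the class's median, added to the barrier at B3LYP/def2-SVP, gave the barrier at B3LYP-D3(BJ)/def2-SVP to within 1.0 kcal/mol: on a next step of the class computed alike allow for that much. For this step too the sum came within the allowance: 21.8 kcal/mol, 0.6 kcal/mol from its barrier at B3LYP-D3(BJ)/def2-SVP; with nothing added the two barriers lie 5.1 kcal/mol apart; this step is itself among the 75 steps counted.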